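`O=C(C(F)(F)F)[C@H:3]1[CH:7]=[N:9][CH2:1]1`

What does exchanging the ethoxycarbonyl group on C3 for a trifluoroacetyl group do to the opening of a four-membered ring that holds one nitrogen?

Both reactions start from a ring of the four atoms C3, C7, N9 and C1, with a double bond between C7 and N9 and a methylene group at C1, and both end in an open chain. In each, C3-C1 breaks, C3-C7 rises to a double bond, N9-C1 rises to a double bond and C7-N9 drops to a single bond, all in the same step. The two reactions are `O=C(C(F)(F)F)[C@H:3]1[CH:7]=[N:9][CH2:1]1>>O=C(C(F)(F)F)/[CH:3]=[CH:7]\[N:9]=[CH2:1]` and `CCOC(=O)[C@H:3]1[CH:7]=[N:9][CH2:1]1>>CCOC(=O)/[CH:3]=[CH:7]\[N:9]=[CH2:1]`, trifluoroacetyl and ethoxycarbonyl in that order.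

Only the group on C3 differs. Both groups are attached through a carbonyl carbon, which carries a trifluoromethyl group in one member and an ethoxy oxygen in the other. C3 is itself a reacting atom: the varied group stands directly on an atom that loses a bond. The questions are how high the barrier is with each group, how long the breaking bond is at each transition state, and where each step ends.

Energies are given in electronic energy at ωB97M-V/def2-TZVP//B3LYP-D3(BJ)/def2-SVP in the gas phase, unless something else is named, and a barrier is counted from the reactant at its lowest located minimum. Turning to the barrier, from the ethoxycarbonyl member to the trifluoroacetyl member the barrier in electronic energy above the reactant at its lowest located minimum at ωB97M-V/def2-TZVP//B3LYP-D3(BJ)/def2-SVP in the gas phase goes down by 2.4 kcal/mol, from 35.9 kcal/mol to 33.5 kcal/mol.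

Now the transition states. The bond to ask about is C3-C1, the one bond that breaks and the one attached to the carbon bearing the varied group. C3-C1 at the transition state of the ethoxycarbonyl member, 2.16 Å, and that bond at the transition state of the trifluoroacetyl member, 2.15 Å, are about the same.

The other three bonds change in order, and the next question is how far the whole change has come at each saddle point. The bond orders are of Wiberg's kind, in the IAO basis, at B3LYP-D3(BJ)/def2-SVP. For the place of each saddle point between ring and chain, the transition state is central in both members.

The end of each step comes next: the reaction energy in electronic energy between the separate, relaxed molecules of the two sides at ωB97M-V/def2-TZVP//B3LYP-D3(BJ)/def2-SVP in the gas phase for the trifluoroacetyl member, -2.8 kcal/mol, is higher than that for the ethoxycarbonyl member, -4.1 kcal/mol.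

The barriers can also be read at the level of the geometries, where the barrier in electronic energy above the reactant at its lowest located minimum at B3LYP-D3(BJ)/def2-SVP in the gas phase for the ethoxycarbonyl member, 31.6 kcal/mol, is higher than that for the trifluoroacetyl member, 28.6 kcal/mol.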